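A: The bonds to be made and broken stand in this drawing: `CC(C)[C@:5]1(C(F)(F)F)[CH2:7][C:2](=O)[O:9]1>>CC(C)[C:5](C(F)(F)F)=[CH2:7].O=[C:2]=[O:9]`. C7-C2 breaks and C5-O9 breaks; C7-C5 rises to a double bond and O9-C2 rises to a double bond.

B: Does any bond form between atoms that start apart?

A: None does. Every pair joined in the products is already joined in the reactant.

B: Walk me round the ring.

A: It has four members: C5 is bonded to C7, C7 to C2, C2 to O9 and O9 to C5. C5 carries an isopropyl group and a trifluoromethyl group, C7 is a methylene, and C2 is the carbonyl carbon of a lactone, with its other oxygen outside the ring.

B: Do the two bonds that break lie opposite each other?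

A: Yes. C7-C2 and C5-O9 share no atom, and the ring comes apart into two pairs of atoms, C5 with C7 and C2 with O9.

B: What does each pair become?

A: C5 and C7 are the double bond of the alkene `[CH2:7]=[C:5](C(C)C)C(F)(F)F`, with C7 as its methylene end and both substituents still on C5. C2 and O9, with the carbonyl oxygen, make up carbon dioxide, `O=C=O`.

B: And the stereocentre?

A: C5 is a stereocentre in `CC(C)[C@:5]1(C(F)(F)F)[CH2:7][C:2](=O)[O:9]1`. In the alkene C5 has three neighbours and is no longer a stereocentre.

B: How high is the saddle point between these two ends?

A: No structure was relaxed in a solvent: each number there rests on single points at the gas-phase geometries and is set against the gas phase; energies are electronic, at B3LYP-D3(BJ)/def2-SVP, the barrier counted from the minimum at the reactant end of the path; 0.5 kcal/mol or less counts as about the same.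

B: The calculation finds a barrier of 39.1 kcal/mol in the gas phase.

A: For acetonitrile, the conductor-like model lowers the barrier by 1.4 kcal/mol; SMD lowers it by 1.1 kcal/mol.

B: C5 keeps the isopropyl group and the trifluoromethyl group from the lactone through to the alkene.

A: For toluene, the conductor-like model lowers the barrier by 0.7 kcal/mol; SMD lowers it by 0.5 kcal/mol: the second counts as about the same as in the gas phase.

B: Acetonitrile leaves the barrier 0.7 kcal/mol below where toluene leaves it, both in the conductor-like model.

A: By charge is meant the IAO charge.

B: The labelled atoms are C5, C7, C2 and O9, the ring atoms of the lactone as drawn: C7-C2 and C5-O9 break, and C7-C5 and O9-C2 rise to double bonds.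

A: Signs aside, the labelled atoms bear 0.26 e more charge at the transition state than at the reactant end of the path.

B: Of every 100 steps computed alike whose labelled atoms bear over 0.10 e more charge, signs aside, at the transition state, acetonitrile in the conductor-like model lowers the barrier in 64, leaves it about the same in 20 and raises it in 16: this step is one of the 64 with the lower barrier; in SMD acetonitrile lowers this step's barrier.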